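The step under discussion is drawn as `C[N+:3](=[CH2:5])[N-:8]C(=O)c1ccccc1.CO[C:6]#[CH:1]>>CO[C:6]1=[CH:1][CH2:5][N:3](C)[N:8]1C(=O)c1ccccc1`. The step drawn here, read from left to right, is a 1,3-dipolar cycloaddition of an azomethine imine to an alkyne.

In the azomethine imine, N3 and N8 are bonded to each other. N3 bears a methyl group, carries a formal positive charge and is double-bonded to C5, a methylene carbon. N8 carries a formal negative charge and bears a benzoyl group, attached through its carbonyl carbon. The alkyne is terminal: C1 bears one hydrogen, and C6 bears a methoxy group, attached through its oxygen.

Two bonds form between the molecules. C5-C1 joins the methylene end of the azomethine imine to the hydrogen-bearing alkyne carbon, and N8-C6 joins the benzoyl-bearing nitrogen to the methoxy-bearing carbon. The orientation as drawn thus pairs the methylene carbon with C1 and the anionic nitrogen with C6. Within the former partners, C5-N3 drops to a single bond and C1-C6 drops to a double bond.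

The product is a five-membered ring, and in it neither N3 nor N8 carries a formal charge. C6 is an alkene carbon bonded to the methoxy oxygen and to N8, and C1 is its partner in the double bond. C5, now a ring methylene, lies between N3 and C1.

All barriers rest on electronic energies from B3LYP-D3(BJ)/def2-SVP; every barrier is taken from the separated molecules; the geometries are those optimised in the gas phase, and a solvent model enters by single-point energies on them. For this step a barrier of 3.4 kcal/mol in the gas phase stands beside one of 4.7 kcal/mol in a conductor-like polarizable continuum model of toluene, and the shift is +1.3 kcal/mol. In the class as counted, 187 steps, the barrier shifts by a median of +1.7 kcal/mol, in eight of ten steps by +1.0 kcal/mol to +3.0 kcal/mol; this step belongs to those counted and lies within that span. Where a further step of this class comes in, its barrier in the gas phase plus 1.7 kcal/mol stands for the one in the conductor-like model of toluene, in most cases within 1.3 kcal/mol, the span's greatest distance from the median; what the margin covers is the shift's spread among the counted steps, not a model's error; the margin of this class is larger than half of its median shift (1.3 kcal/mol against 1.7 kcal/mol): in eight of ten counted steps the barrier shifts the same way, by +1.0 kcal/mol at one end and +3.0 kcal/mol at the other. This step's barrier by the rule is 3.4 kcal/mol plus 1.7 kcal/mol, which is 5.1 kcal/mol; computed in the conductor-like model of toluene, the barrier is 4.7 kcal/mol, and that leaves 0.4 kcal/mol, inside the margin; with nothing added the gap would be 1.3 kcal/mol.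

How often such an estimate holds was counted on some computed cases of the class; for further cases it may hold less often.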